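The starting material `[CH3:1][c:5]1[o:2]cc[c:7]1N` is a five-membered ring with one oxygen, O2. Next to O2 sits C5, which carries the methyl carbon C1. The neighbour of C5 on the other side is C7, and C7 carries the amino group. The two remaining ring carbons bear only hydrogen.

In the product `[CH3:1][C@:7]1(N)[C-:5]=[O+:2]C=C1` the methyl group has moved over by one position. C1-C5 breaks and C1-C7 forms. C7 now holds both the methyl and the amino group and has four single bonds, which makes it a stereocentre. C5 is left with no substituent and is drawn with a negative formal charge, next to O2 with a positive one. At the saddle point the reacting atoms C1, C5 and C7 form a ring of three atoms, with the methyl carbon bridging the two ring carbons between which it travels.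

A neutral ring goes over into a charge-separated one, and a carbon-carbon bond has to be given up on the way. How high is the climb for such a shift? How much of it is returned on the product side? And how much does the number move when the same structures are looked at with another level?

To fix the terms, energies are given in electronic energy at B3LYP-D3(BJ)/def2-SVP in the gas phase, unless something else is named, and a barrier is counted from the minimum at the reactant end of the path. With the geometries found there, the calculation gives a barrier of 82.8 kcal/mol in electronic energy above the minimum at the reactant end of the path at B3LYP-D3(BJ)/def2-SVP in the gas phase. For the step as a whole it gives a 70.1 kcal/mol reaction energy in electronic energy between the minima at the two ends of the path at B3LYP-D3(BJ)/def2-SVP in the gas phase.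

Two further levels remain to be looked at. The calculation gives a barrier of 77.8 kcal/mol in electronic energy above the minimum at the reactant end of the path at M06-2X/def2-TZVP//B3LYP-D3(BJ)/def2-SVP in the gas phase. Set against the starting value, in electronic energy in the gas phase, the change from B3LYP-D3(BJ)/def2-SVP to M06-2X/def2-TZVP//B3LYP-D3(BJ)/def2-SVP lowers the barrier, counted from the minimum at the reactant end of the path, by 5.0 kcal/mol. The step as a whole comes out as a 65.8 kcal/mol reaction energy in electronic energy between the minima at the two ends of the path at M06-2X/def2-TZVP//B3LYP-D3(BJ)/def2-SVP in the gas phase.

Next, the calculation gives a barrier of 76.3 kcal/mol in electronic energy above the minimum at the reactant end of the path at ωB97M-V/def2-TZVP//B3LYP-D3(BJ)/def2-SVP in the gas phase. For the step as a whole it gives a 62.9 kcal/mol reaction energy in electronic energy between the minima at the two ends of the path at ωB97M-V/def2-TZVP//B3LYP-D3(BJ)/def2-SVP in the gas phase. As for the shift, in electronic energy in the gas phase, the change from B3LYP-D3(BJ)/def2-SVP to ωB97M-V/def2-TZVP//B3LYP-D3(BJ)/def2-SVP lowers the barrier, counted from the minimum at the reactant end of the path, by 6.5 kcal/mol.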